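A thiophene ring forms the core of molecule A, `[O:2]=[C:3]([NH:5][c:4]1sc(-c2nnc3n2NC(=C(S3)c2ccccc2)c2ccccc2)c(c1)-c1ccccc1)C`, and its sulfur stands beside C4. Two carbons further round, the ring carries a phenyl group, and the neighbouring carbon, which is also bonded to sulfur, joins directly to a triazole ring. That triazole is fused to a six-membered ring holding sulfur and two nitrogens, and two phenyl groups sit on adjacent carbons of this ring. On C4 stands N5, which bears H5 and the acetyl carbon C3. Two ring systems also flank the amide of molecule B, `CC(c1cc(Oc2ccc(cc2)C(F)(F)F)c(C)c[c:10]1[NH:8][C:6](c1c2ccccn2nc1O)=[O:7])C`. On the side of N8 lies a benzene ring joined through C10, with an isopropyl group on an adjacent carbon, a methyl group on the other side, and, opposite C10, an oxygen bridging to a second benzene ring that bears a trifluoromethyl group. On the side of C6 lies a five-membered ring with two nitrogens, fused to a six-membered ring, with a hydroxy group beside the carbon bonded to C6. In each the step is a rotation around the carbon-nitrogen bond in an N-aryl amide. Both axes join a carbonyl carbon to a nitrogen that bears one hydrogen and one aromatic ring carbon. They differ in the neighbours: C3 carries a methyl group whereas C6 carries a fused ring carbon, and C4 adjoins sulfur whereas C10 adjoins the carbon with the isopropyl group. Both energies and geometries were computed with the neural network potential OrbMol v2. Each path runs from one minimum across a saddle point to a second minimum, with every bond kept. The potential was trained to match ωB97M-V with def2-TZVPD. The carbonyl oxygen, the hydrogen on nitrogen and the ring carbon on nitrogen serve as markers of the turn. The zero is the starting minimum, with gas-phase electronic energy. The two paths give a barrier of 16.4 kcal/mol for molecule A and a saddle point 10.8 kcal/mol above the start for molecule B. One starting conformer of each molecule was followed. At the start C3-N5 of molecule A is 1.38 Å, at the transition state 1.47 Å, at the end 1.38 Å. C4 and H5 of molecule A trade places: C4 is on the side of O2 at the start, H5 at the end. The group joined through N5-C4 of molecule A turns as well. The end of molecule A lies 2.6 kcal/mol above the start. C6-N8 of molecule B moves from 1.37 Å through 1.44 Å in the transition state to 1.36 Å. At the start H8 of molecule B stands on the side of O7, and at the end C10 does. A turn about C10-N8 of molecule B comes with the motion. The end of molecule B lies at 0.5 kcal/mol against the start, which counts as level. Each molecule has a single located saddle point here, and others may exist. The comparison rests on the two computed paths. Molecule A has the higher barrier, 5.6 kcal/mol above that of molecule B. The fused triazole system of molecule A and the bridged benzene ring of molecule B lie several bonds from the axis. The molecules differ in more than the groups beside the axis.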